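What does the transition state of this step look like, and how high does it stand? Here is the reaction as drawn: `O=C(C(F)(F)F)[C:7]1=[CH:13][CH:5]=[CH:6][CH2:10][CH2:3]1.[CH2:9]=[CH2:4]>>O=C(C(F)(F)F)[c:7]1[cH:13][cH:5][cH:6][cH:10][cH:3]1.[CH3:9][CH3:4]`. As drawn, from left to right, this step is a transfer of two hydrogens from a dihydroarene to an alkene, drawn as one step. Partner A is `O=C([C:7]1=[CH:13][CH:5]=[CH:6][CH2:10][CH2:3]1)C(F)(F)F`, which bears C10, C3, C5, C6, C7, H3, H10 and C13, and partner B is `[CH2:9]=[CH2:4]`, which bears C4 and C9.

Read the ring of partner A with me. It has six atoms, and C10 and C3 are its two methylene carbons, side by side. One hydrogen has to leave each of them: H10 from C10 and H3 from C3. Which bonds must change? H10-C10 and C3-H3 break, while H10-C9 and H3-C4 form. What sits next to these reacting atoms? C3 is bonded to C7, and C7 carries the carbonyl group with its trifluoromethyl group. C10 is bonded to C6, which carries only a hydrogen. The two ring carbons therefore have different neighbours. How far has each bond come at the transition state?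

Start with the lengths. Partner A begins with H10-C10 at 1.10 Å at the reactant end of the path and C3-H3 at 1.11 Å. At the transition state, H10-C10 at the transition state, 1.33 Å, is longer than C3-H3, 1.26 Å. Now look at the carbons of partner B, where H3-C4 at the transition state, 1.49 Å, is longer than H10-C9, 1.43 Å. Those two bonds finish with H10-C9 at 1.10 Å at the product end of the path and H3-C4 at 1.10 Å.

Lengths are one measure; bond orders are another. Charges are IAO charges and bond orders are Wiberg bond orders in the IAO basis, at B3LYP-D3(BJ)/def2-SVP. On partner B's side, H10-C9 has covered 42% of the way to its product bond order at the transition state, and H3-C4 has covered 36% of the way to its product bond order. On the ring, H10-C10 has covered 46% of the way to its product bond order, and C3-H3 has covered 37% of the way to its product bond order. What about H10 itself, caught between two carbons? At the transition state, H10-C10 and H10-C9 are about equally far along. Over all four, the four forming and breaking bonds have made 40% of their change in bond order on average at the transition state, and this is a central transition state. Do the two new bonds move as a pair? Along the path H10-C9 and H3-C4 change together, and the path has a single stage.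

Which partner gives electrons? Partner A has given up 0.05 e of charge at the transition state, and partner B has taken up 0.05 e of charge at the transition state.

Now for the energy: what follows is electronic energy at ωB97M-V/def2-TZVP on geometries from B3LYP-D3(BJ)/def2-SVP in the gas phase wherever nothing else is named, with each barrier counted from the separated molecules. How high is the step? The calculation places it at a 33.3 kcal/mol barrier in electronic energy above the separated molecules at ωB97M-V/def2-TZVP//B3LYP-D3(BJ)/def2-SVP in the gas phase. What does it cost to bend each partner into shape? The electronic distortion energy of partner A at B3LYP-D3(BJ)/def2-SVP in the gas phase, 31.8 kcal/mol, is larger than that of partner B, 10.1 kcal/mol. Against that cost stands an electronic interaction energy of -19.9 kcal/mol between the two distorted partners at the transition state at B3LYP-D3(BJ)/def2-SVP in the gas phase. Beside these numbers stands a 22.1 kcal/mol barrier in electronic energy above the separated molecules at B3LYP-D3(BJ)/def2-SVP in the gas phase.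

And where does the step end? It ends at a reaction energy of -37.4 kcal/mol in electronic energy between the separate, relaxed molecules of the two sides at ωB97M-V/def2-TZVP//B3LYP-D3(BJ)/def2-SVP in the gas phase.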